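`[CH3:8][OH:4].FC[CH:5]=[O:6]>>[CH2:8]=[O:4].FC[CH2:5][OH:6]`

`[CH3:8][OH:4].N#Cc1cccc(C[CH:5]=[O:6])c1>>[CH2:8]=[O:4].N#Cc1cccc(C[CH2:5][OH:6])c1`

One class holds both reactions shown: taken from left to right as drawn, either one is an uncatalysed transfer of two hydrogens from an alcohol to a carbonyl group.

Both reactions share one alcohol on the left-hand side, `[CH3:8][OH:4]`, with H8 on C8 and H4 on O4, and both give `[CH2:8]=[O:4]` on the right-hand side. In the fluoro member, the other molecule on the left-hand side is the aldehyde `[O:6]=[CH:5]CF`, and the right-hand side holds the alcohol `[OH:6][CH2:5]CF`. In the 3-cyanophenyl member, the aldehyde is `N#Cc1cccc(C[CH:5]=[O:6])c1` and the alcohol on the right-hand side is `N#Cc1cccc(C[CH2:5][OH:6])c1`. The bond changes are common to both members: the right-hand side has the new bonds H8-C5 and H4-O6, whereas H8-C8 and O4-H4 are gone. C8-O4 rises to a double bond, and C5-O6 drops to a single bond. The one changed group is the substituent on the methylene carbon joined to C5: a fluorine atom in the fluoro member, a 3-cyanophenyl group in the 3-cyanophenyl member. On both sides of each reaction, this group stands on that methylene carbon, one atom removed from C5. The methylene carbon itself is next to C5, and the group is bonded to none of the atoms whose bonds change.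

Right-hand side less left-hand side, taken between the separate, relaxed molecules of the two sides: that is either member's reaction energy; at neither level is a structure relaxed again: reactants and products stand as optimised at B3LYP-D3(BJ)/def2-SVP; a difference of 1.0 kcal/mol or less is too close to call; above that, the lower reaction energy is the more negative or less positive one; gas phase and electronic energy are common to the four reaction energies.

The reaction energies at B3LYP-D3(BJ)/def2-SVP are 0.1 kcal/mol (the fluoro member) and 2.7 kcal/mol (the 3-cyanophenyl member), so that the fluoro member lies 2.6 kcal/mol lower.

At ωB97M-V/def2-TZVP the fluoro member shows a reaction energy of 0.6 kcal/mol, the 3-cyanophenyl member one of 3.1 kcal/mol, so that the fluoro member lies 2.5 kcal/mol lower.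

The difference, the 3-cyanophenyl member's reaction energy less the fluoro member's, is what a formal exchange would cost or give: the 3-cyanophenyl member's reaction forwards together with the fluoro member's backwards.

The fluoro member's reaction energy shifts by +0.5 kcal/mol between B3LYP-D3(BJ)/def2-SVP and ωB97M-V/def2-TZVP; the 3-cyanophenyl member's shifts by +0.4 kcal/mol: the difference goes from +2.6 kcal/mol to +2.5 kcal/mol, a change of 0.1 kcal/mol.

For this class the count runs over 257 pairs, which draw on 234 reactions: 0.5 kcal/mol is the median size of a difference's change, 0.6 kcal/mol that of a reaction energy's shift; in eight pairs out of ten the change is 1.2 kcal/mol or less; a lower member can be named at B3LYP-D3(BJ)/def2-SVP in 164 pairs: at ωB97M-V/def2-TZVP the same member is lower in 144, the other in none, and the call is too close in 20; this pair is one of the pairs counted for the class.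

For a pair of the class that was not counted, carry the difference at B3LYP-D3(BJ)/def2-SVP over unchanged; eight times out of ten the difference at ωB97M-V/def2-TZVP lies within 1.2 kcal/mol of that; the ranking is kept in 144 of 164 ranked pairs; a difference changes by 0.5 kcal/mol in the median, a reaction energy on its own shifts by 0.6 kcal/mol: more, though not twice as much; the 1.2 kcal/mol reflects how the differences scatter, not how accurate either level is.

The rule, applied to this pair, misses by 0.1 kcal/mol, within the 1.2 kcal/mol allowed; and the fluoro member keeps the lower reaction energy from B3LYP-D3(BJ)/def2-SVP to ωB97M-V/def2-TZVP.

How often such an estimate holds was counted on some computed cases of the class; for further cases it may hold less often.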